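The question is which bonds this step changes between its labelled atoms, and what stands on each of its two sides.

In `CC[n:7]1[n:2][c:4](-c2cccc(C(F)(F)F)c2)[o:3][c:5]1=O>>CC[N-:7][N+:2]#[C:4]c1cccc(C(F)(F)F)c1.O=[C:5]=[O:3]`, an ethyl group sits on N7, a phenyl ring bearing a trifluoromethyl group at its meta position sits on C4, and a carbonyl oxygen sits on C5.

The step drawn here, read from left to right, is a loss of carbon dioxide from a 1,3,4-oxadiazol-2(3H)-one to a nitrile imine.

The reactant `CC[n:7]1[n:2][c:4](-c2cccc(C(F)(F)F)c2)[o:3][c:5]1=O` is a neutral five-membered ring of two nitrogens, two carbons and one oxygen. Within it, N7 is bonded to N2 and to C5, N2 has a double bond to C4, and O3 bridges C4 and C5. C5 carries three heteroatoms: N7, O3 and the carbonyl oxygen. N2 and O3 bear no substituent.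

Two bonds break: C4-O3 and N7-C5. No bond forms between atoms that stood apart in the reactant. The ring is cut at two places, and two molecules result.

The first product, `CC[N-:7][N+:2]#[C:4]c1cccc(C(F)(F)F)c1`, is an open chain. N7 carries the ethyl group and a formal negative charge, and N2 carries a formal positive charge. N2 has two neighbours, N7 and C4, and C4 has two neighbours, N2 and the aryl ring. C4-N2, double in the ring, is triple in this chain.

The second product, `O=[C:5]=[O:3]`, is carbon dioxide, with C5 as its central carbon and O3 as one of its two oxygens. C5-O3, single in the ring, is double in this molecule.

Each reaction energy is taken between the separate, relaxed molecules of the two sides; one set of geometries, optimised at B3LYP-D3(BJ)/def2-SVP, serves both levels; electronic energies in the gas phase are used throughout.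

At B3LYP-D3(BJ)/def2-SVP this step's reaction energy is 50.0 kcal/mol; at ωB97M-V/def2-TZVP it is 53.3 kcal/mol, a shift of +3.3 kcal/mol.

In this class, with 111 steps counted, the median shift is +4.0 kcal/mol and eight of ten fall between +3.3 kcal/mol and +4.9 kcal/mol; this step, one of those counted, lies at the lower end of that span.

For a further step in this class, the estimate of the reaction energy at ωB97M-V/def2-TZVP is the value at B3LYP-D3(BJ)/def2-SVP plus 4.0 kcal/mol, usually to within 0.9 kcal/mol, that span's farthest reach from its median; what the margin covers is the shift's spread among the counted steps, not the error of either level.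

Worked on this step, 50.0 kcal/mol plus 4.0 kcal/mol makes 54.0 kcal/mol; the calculation at ωB97M-V/def2-TZVP has 53.3 kcal/mol, 0.7 kcal/mol away, inside the margin.

How often such an estimate holds was counted on some computed cases of the class; for further cases it may hold less often.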